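Which bonds have to be made and broken in `C=CC[N+:8](=[CH2:6])[O-:4].CO[C:9]#[CH:7]>>C=CC[N:8]1[CH2:6][C:9](OC)=[CH:7][O:4]1`? The step drawn here, read from left to right, is a 1,3-dipolar cycloaddition of a nitrone to an alkyne. You make two bonds: C6-C9 forms, and O4-C7 forms. Does any bond break outright? Read the drawing and you find none. C6-N8 drops to a single bond, and C9-C7, a triple bond on the left, is a double bond on the right. Now, what are the two molecules? One is the nitrone: N8 carries the allyl group and a formal positive charge, O4 carries a formal negative charge, and C6 is a methylene end. The other is the alkyne, with a methoxy group on C9 and one hydrogen on C7. Which end meets which? You pair C6 with the methoxy-bearing C9, and O4 with the hydrogen-bearing C7. In the product, N8 and O4 carry no formal charge, and the drawn ring has five members: N8, C6, C9, C7 and O4. Barriers are told in electronic energy, at B3LYP-D3(BJ)/def2-SVP; as its zero a barrier has the separated molecules; a solvent model enters by single points alone, on the geometries optimised in the gas phase. This step's barrier stands at 8.6 kcal/mol in the gas phase and at 10.5 kcal/mol in a conductor-like polarizable continuum model of toluene: a change of +1.9 kcal/mol. With 474 steps of this class counted, the median of the shifts is +2.1 kcal/mol, and +1.3 kcal/mol to +2.7 kcal/mol is the span of eight in ten; this step, itself counted, lies within that span. With a further step of the class in view, the class's rule gives that step's barrier in the conductor-like model of toluene as the one in the gas phase plus 2.1 kcal/mol; the margin that goes with the estimate is 0.8 kcal/mol (so far does the span reach from its median); the margin tells how well the one medium's barrier can stand in for the other's, nothing on the continuum model's accuracy. With this step's own numbers the rule reads 8.6 kcal/mol plus 2.1 kcal/mol, or 10.7 kcal/mol; in the conductor-like model of toluene the calculation finds 10.5 kcal/mol; the two lie 0.2 kcal/mol apart, inside the margin; the barrier in the gas phase, left as it is, lies 1.9 kcal/mol from the value computed in the conductor-like model of toluene.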